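How do I think through this step, and what does it cost: `c1cc(cc2c1OC(N)=C([C@H]2CC(=O)OC[C:6]#[CH:3])C(=O)OCC#C)-c1cccc(N(C)C)c1.C1C([N:4]=[N+:2]=[N-:7])CCCC1>>[n:2]1[n:4](C2CCCCC2)[cH:3][c:6]([n:7]1)COC(C[C@H]1c2c(ccc(-c3cccc(N(C)C)c3)c2)OC(=C1C(=O)OCC#C)N)=O`?

Begin with C3-N4 and C6-N7: these are the new bonds, and each one forms between the substrate and the cyclohexyl azide. Nothing has to break outright. C3-C6 is drawn as a triple bond in the substrate, N4-N2 and N2-N7 are drawn as double bonds in the azide, and all of these links remain in the product as members of the new ring. The reaction is a cycloaddition of an azide to a terminal alkyne that gives the 1,4-triazole. The new ring in the product has five members, three nitrogens and two carbons.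

Now look at what sits on the reacting atoms. C3 carries one hydrogen. C6 carries a methylene group bound to the oxygen of an ester. N4 carries the cyclohexyl ring, N7 is the terminal nitrogen with no group on it, and N2 stands between them. As drawn, N2 bears the positive formal charge and N7 the negative one. The substrate has a second triple bond, in its other ester group, and the product shows that one unchanged.

We will need one definition: bond orders (Wiberg) and charges stem from GFN2-xTB.

With different groups on C3 and C6, have the two new bonds come equally far at the saddle point? How much order is left in the links that were multiple bonds in the drawing? Which partner gives electrons? What is the barrier, and where does the step end? The neural network potential OrbMol v2 gave both energies and geometries. The potential mimics ωB97M-V/def2-TZVPD. A small network trained on similar steps at the potential's target DFT level corrected both geometries and energies.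

Take the distances: C3-N4 at the saddle point, 2.15 Å, is longer than C6-N7, 2.10 Å. For comparison, the calculation places a C3-N4 distance of 1.35 Å at the end of the path and a C6-N7 distance of 1.35 Å at the end of the path.

Return to the saddle point and ask about bond orders: the calculation gives C3-N4 with a bond order of 0.26 in the transition state and C6-N7 with a bond order of 0.28. The links drawn as multiple bonds appear as C3-C6 with a bond order of 2.57, N4-N2 with a bond order of 1.50 and N2-N7 with a bond order of 2.04.

As for the electrons, the substrate has given up electron density at the transition state, and the cyclohexyl azide has taken up electron density at the saddle point.

That leaves the energy. For what comes next, the measure is gas-phase electronic energy, from the partners' complex. The step has a barrier of 24.5 kcal/mol. And where does it end? The calculation closes the step with a reaction energy of -71.9 kcal/mol between the minima at either end. One arrangement and conformer of the partners was followed, and a lower one is not ruled out.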